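Question: what barrier and what reaction energy does this step have at each of four levels of theory?

The step is drawn as `COC(=O)[C:1]1=[C:4]([N+](=O)[O-])[CH2:9][S:2](=O)(=O)[CH2:8]1>>COC(=O)[C:1]([C:4]([N+](=O)[O-])=[CH2:9])=[CH2:8].O=[S:2]=O`, and on its left side the ester group sits on C1 and the nitro group on C4, the two ring carbons joined by the double bond. C8 stands next to C1 and C9 next to C4, and both of these methylene carbons are bonded to S2, which carries two oxygens; the ring as drawn has five atoms. The step drawn here, read from left to right, is a cheletropic loss of sulfur dioxide from a 3-sulfolene to a diene. On the right side S2 has departed with its two oxygens, so C8-S2 and C9-S2 break. C9-C4 rises to a double bond, C1-C8 rises to a double bond, and C4-C1 drops to a single bond. The ester group and the nitro group stay on their carbons.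

The saddle point and the minima on both sides were optimised at B3LYP-D3(BJ)/def2-SVP, and each other level is a single point on those geometries. How high is the saddle point at the geometry's own level, and how do the two sides of the step compare in energy? Unless something else is named, an energy here is an electronic energy at B3LYP-D3(BJ)/def2-SVP in the gas phase, and a barrier is counted from the reactant at its lowest located minimum. Between the reactant and the saddle point the calculation finds a 19.9 kcal/mol barrier in electronic energy above the reactant at its lowest located minimum at B3LYP-D3(BJ)/def2-SVP in the gas phase. For the products `C=C(C(=C)[N+](=O)[O-])C(=O)OC` and `O=S=O` there is a reaction energy in electronic energy between the separate, relaxed molecules of the two sides at B3LYP-D3(BJ)/def2-SVP in the gas phase that comes to 1.9 kcal/mol.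

How far do these numbers differ when the basis set changes and the functional stays? The next level differs from the geometry's own in the basis set alone. The same saddle point now stands at a 26.0 kcal/mol barrier in electronic energy above the reactant at its lowest located minimum at B3LYP-D3(BJ)/def2-TZVP//B3LYP-D3(BJ)/def2-SVP in the gas phase. The two sides of the step are separated by a reaction energy in electronic energy between the separate, relaxed molecules of the two sides at B3LYP-D3(BJ)/def2-TZVP//B3LYP-D3(BJ)/def2-SVP in the gas phase that comes to 8.5 kcal/mol. Set against B3LYP-D3(BJ)/def2-SVP, B3LYP-D3(BJ)/def2-TZVP//B3LYP-D3(BJ)/def2-SVP raises the barrier, counted from the reactant at its lowest located minimum, by 6.0 kcal/mol, both in electronic energy in the gas phase.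

Two further levels share that basis set and bring other functionals. What does each of them give for this saddle point? The first of the two yields a 33.7 kcal/mol barrier in electronic energy above the reactant at its lowest located minimum at ωB97M-V/def2-TZVP//B3LYP-D3(BJ)/def2-SVP in the gas phase. Its value for the two sides is a reaction energy in electronic energy between the separate, relaxed molecules of the two sides at ωB97M-V/def2-TZVP//B3LYP-D3(BJ)/def2-SVP in the gas phase that comes to 11.2 kcal/mol. Set against B3LYP-D3(BJ)/def2-SVP, ωB97M-V/def2-TZVP//B3LYP-D3(BJ)/def2-SVP raises the barrier, counted from the reactant at its lowest located minimum, by 13.8 kcal/mol, both in electronic energy in the gas phase. The second of the two yields a 34.8 kcal/mol barrier in electronic energy above the reactant at its lowest located minimum at ωB97X-D/def2-TZVP//B3LYP-D3(BJ)/def2-SVP in the gas phase. For the two sides it has a reaction energy in electronic energy between the separate, relaxed molecules of the two sides at ωB97X-D/def2-TZVP//B3LYP-D3(BJ)/def2-SVP in the gas phase that comes to 12.3 kcal/mol. Set against B3LYP-D3(BJ)/def2-SVP, ωB97X-D/def2-TZVP//B3LYP-D3(BJ)/def2-SVP raises the barrier, counted from the reactant at its lowest located minimum, by 14.8 kcal/mol, both in electronic energy in the gas phase.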